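`CC/[CH:1]=[N+:4](/C)[O-:5].FC(F)(F)C(F)(F)[CH:9]=[CH2:8]`

Start with the ring of five reacting atoms: C1, N4 and O5 come from one molecule, C8 and C9 from the other. Here is the step as drawn: `CC/[CH:1]=[N+:4](/C)[O-:5].FC(F)(F)C(F)(F)[CH:9]=[CH2:8]>>CC[C@@H:1]1[N:4](C)[O:5][CH2:8][C@H:9]1C(F)(F)C(F)(F)F`. The step drawn here, read from left to right, is a 1,3-dipolar cycloaddition of a nitrone to an alkene.

Read the left side with me. C1 carries an ethyl group and a hydrogen, and it is double-bonded to N4. N4 carries a methyl group and the positive formal charge, while O5, bonded to N4, carries the negative one. In the second molecule, C8 is a methylene end, double-bonded to C9, and C9 holds the pentafluoroethyl group.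

Now the right side. You see a five-membered ring in which C1 is bonded to N4 and C9, and O5 is bonded to N4 and C8. The ethyl group stays on C1, and the methyl group stays on N4. C1-C9 forms and O5-C8 forms. Each new bond joins an atom of one molecule to an atom of the other. C1-N4 drops to a single bond, and C9-C8 drops to a single bond. The path we follow passes through the endo transition state.

A word on the numbers: what follows is electronic energy at B3LYP-D3(BJ)/def2-SVP in the gas phase, with each barrier counted from the complex of the two partners, wherever nothing else is named. For the bonds, by bond order is meant the Wiberg bond order in the IAO basis, by charge the IAO charge.

Follow the path from the reactant end, and watch C1-C9 and O5-C8. 23% into the stretch of the path in which the bonds change, the electronic energy at B3LYP-D3(BJ)/def2-SVP in the gas phase stands at 7.7 kcal/mol above the complex of the two partners; C1-C9 is 2.55 Å long (bond order 0.11), O5-C8 is 2.33 Å long (0.15).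

Where does the transition state lie? The transition state lies at 53% of the stretch of the path in which the bonds change.

How high is it? The calculation gives a 12.5 kcal/mol barrier above the complex of the two partners, in electronic energy at B3LYP-D3(BJ)/def2-SVP in the gas phase. That same saddle point carries a 15.7 kcal/mol barrier above the complex of the two partners, in electronic energy at ωB97M-V/def2-TZVP//B3LYP-D3(BJ)/def2-SVP in the gas phase.

How far have the two forming bonds come at the transition state? At the transition state the two forming bonds stand, on average, at 39% of their change in bond order; under 40% counts as early and over 60% as late, so it is early; the per cent of the stretch measures something else, the place on the way.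

Do O5-C8 and C1-C9 change together, or one after the other? Along the path O5-C8 and C1-C9 change together.

At which point of the stretch does each of them reach the middle of its change? C1-C9 reaches half of its change at 62% of the stretch of the path in which the bonds change, and O5-C8 reaches half of its change at 59% of that stretch.

Walk on, and look again at C1-C9 and O5-C8. 97% into the stretch of the path in which the bonds change, the electronic energy at B3LYP-D3(BJ)/def2-SVP in the gas phase stands at 12.1 kcal/mol below the complex of the two partners; C1-C9 is 1.70 Å long (bond order 0.88), O5-C8 is 1.52 Å long (0.90).

The point at 97% of that stretch is not the path's end: its energy stands 11.0 kcal/mol above the minimum at the product end of the path. The computed step comes with a -23.1 kcal/mol reaction energy between the minima at the two ends of the path, in electronic energy at B3LYP-D3(BJ)/def2-SVP in the gas phase.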